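`c1ccc([C:2]#[N+:5][CH2-:3])cc1.CC[C:7]#[CH:6]>>CC[C:7]1=[CH:6][CH2:3][N:5]=[C:2]1c1ccccc1`

`C[C:2]#[N+:5][CH2-:3].CC[C:7]#[CH:6]>>CC[C:7]1=[CH:6][CH2:3][N:5]=[C:2]1C`

The pair shown is made of two reactions of a single class: each time, from left to right as drawn, a 1,3-dipolar cycloaddition of a nitrile ylide to an alkyne.

The phenyl member and the methyl member share one left-hand partner, the terminal alkyne with an ethyl group on C7 and a hydrogen on C6. The other left-hand molecule in each is a nitrile ylide, a chain of three atoms: C2 is triply bonded to N5, and N5 is joined to the methylene end C3. Formal charges are drawn on this chain, plus on N5 and minus on C3. The right-hand side of each reaction is one neutral molecule that contains a five-membered ring. That ring runs from C2 through C7, C6 and C3 to N5 and back to C2. The right-hand side has two bonds that the left-hand side lacks: C2-C7 forms and C3-C6 forms. C7-C6, a triple bond on the left, is a double bond on the right; the carbon-nitrogen triple bond of the ylide is a double bond in the ring. No pair of atoms bonded on the left is separated on the right. The one group that is changed is a phenyl ring in the phenyl member and a methyl group in the methyl member. On both sides it sits on C2 itself, one of the atoms whose bonds change.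

Two reaction energies within 1.0 kcal/mol of each other are too close to call; otherwise the more negative one is named as the lower; a reaction energy is, for both members, the difference between the separate, relaxed molecules of the two sides, left-hand side subtracted from right-hand side; what is compared throughout is the electronic reaction energy in the gas phase; the same structures, those optimised at B3LYP-D3(BJ)/def2-SVP, are used at both levels.

For the reaction energy at B3LYP/def2-SVP the calculation returns -83.1 kcal/mol for the phenyl member and -86.6 kcal/mol for the methyl member; the two differ by 3.5 kcal/mol, with the methyl member the lower.

At B3LYP-D3(BJ)/def2-SVP the reaction energy of the phenyl member is -90.7 kcal/mol and that of the methyl member -93.1 kcal/mol: the methyl member is lower in reaction energy by 2.4 kcal/mol.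

On paper, the methyl member's reaction forwards and the phenyl member's backwards add up to an exchange, whose energy is the methyl member's reaction energy less the phenyl member's.

From B3LYP/def2-SVP to B3LYP-D3(BJ)/def2-SVP, -7.6 kcal/mol is the shift of the phenyl member's reaction energy and -6.5 kcal/mol that of the methyl member's: the difference goes from -3.5 kcal/mol to -2.4 kcal/mol, a change of 1.1 kcal/mol.

For 330 counted pairs from 305 reactions of the class, the median shift of a reaction energy is 7.0 kcal/mol in size, the median change of a difference 0.7 kcal/mol; eight in ten differences change by 1.4 kcal/mol or less; a lower member is named at B3LYP/def2-SVP in 218 pairs; at B3LYP-D3(BJ)/def2-SVP that member stays lower in 161, gives way in 1, and the call is too close in 56; this pair is one of the pairs counted for the class.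

If a pair is a new one of this class, estimate the difference at B3LYP-D3(BJ)/def2-SVP by the one at B3LYP/def2-SVP; eight times out of ten the two lie within 1.4 kcal/mol; the ranking is kept in 161 of 218 ranked pairs; for a single reaction energy the median shift is 7.0 kcal/mol: at least twice a difference's 0.7 kcal/mol; the accuracy of either level is not what these counts test.

This pair's own difference changes by 1.1 kcal/mol between the two settings, within the rule's 1.4 kcal/mol; the methyl member stays the lower member, at B3LYP/def2-SVP and at B3LYP-D3(BJ)/def2-SVP.

How often such an estimate holds was counted on some computed cases of the class; for further cases it may hold less often.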